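The forecaster could see the two drawn structures, the list of bonds that change, and nothing else: no geometry of the saddle point and no energy. The starting material is `[H]/N=[CH:2]\[CH2:4][C:9](=[O:8])O`, a carboxylic acid whose methylene carbon C4 carries an imine carbon, C2. The product is `[H]/N=[CH:2]\[O:8][C:9](=[CH2:4])O`. Reading one against the other, C2 leaves C4 and ends up on O8, the oxygen drawn as the carbonyl oxygen of the acid. So C4-C2 breaks and C2-O8 forms. In the same step C4-C9 rises to a double bond and C9-O8 drops to a single bond. The reacting atoms C2, C4, C9 and O8 form a ring of four atoms at the transition state.

From this the forecaster reasoned that a shift through four centres should be costly. It reasoned that a lone pair on O8 could reach toward C2 while the old bond stretches, and that the imine nitrogen could steady positive character on the migrating carbon. The barrier was therefore expected to be high but not extreme. The forecaster judged the product to be the poorer species in energy, so it expected a late transition state. It pictured the new bond to oxygen as fairly advanced, and it expected that bond to be the shorter of the two. The old bond to C4 should by then be stretched beyond a normal single bond, with C2 still expected to bridge both ends.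

Now to the optimised saddle point, which has a single imaginary frequency of 744i cm-1. The new contact comes out as C2-O8 measuring 1.84 Å at the transition state, on its way to C2-O8 measuring 1.39 Å at the product end of the path. On that distance, the blind forecast of 1.85 Å for C2-O8 at the transition state is 0.01 Å longer than the calculated value and counts as a hit. The old bond starts as C4-C2 measuring 1.51 Å at the reactant end of the path, and the saddle point shows C4-C2 measuring 2.20 Å at the transition state. The forecast of 2.05 Å for C4-C2 is 0.15 Å shorter than the calculated value and counts as a hit.

Lengths alone leave open how much bonding is there. A word on the bookkeeping: bond orders are Wiberg bond orders in the IAO basis and charges are IAO charges, at B3LYP-D3(BJ)/def2-SVP. The migrating carbon is tied to its two neighbours by C2-O8 with a bond order of 0.41 at the transition state and C4-C2 with a bond order of 0.33. The backbone of the acid shows C4-C9 with a bond order of 1.31 and C9-O8 with a bond order of 1.32. Counted as progress, C2-O8 stands at 41% of its change in bond order, while C4-C2 stands at 68% of its change in bond order. For the pair, the two forming and breaking bonds have made 55% of their change in bond order on average. As to where the saddle point sits on the path, the blind forecast that the transition state would be late does not hold: this is a central transition state.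

What remains is the height of the climb. For the energies, unless something else is named, an energy here is an electronic energy at ωB97M-V/def2-TZVP on geometries from B3LYP-D3(BJ)/def2-SVP in the gas phase, and a barrier is counted from the minimum at the reactant end of the path. The end point of the path lies at a 26.9 kcal/mol reaction energy in electronic energy between the minima at the two ends of the path at ωB97M-V/def2-TZVP//B3LYP-D3(BJ)/def2-SVP in the gas phase. The geometry's own method gives a barrier of 72.1 kcal/mol in electronic energy above the minimum at the reactant end of the path at B3LYP-D3(BJ)/def2-SVP in the gas phase. A second functional returns a barrier of 75.0 kcal/mol in electronic energy above the minimum at the reactant end of the path at M06-2X/def2-TZVP//B3LYP-D3(BJ)/def2-SVP in the gas phase. The reference value is a barrier of 75.1 kcal/mol in electronic energy above the minimum at the reactant end of the path at ωB97M-V/def2-TZVP//B3LYP-D3(BJ)/def2-SVP in the gas phase. Against this number, the blind forecast of 50.0 kcal/mol for the barrier in electronic energy above the minimum at the reactant end of the path at ωB97M-V/def2-TZVP//B3LYP-D3(BJ)/def2-SVP in the gas phase lies 25.1 kcal/mol under the calculated value.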